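The hydrogen member is `COC[NH2+:7][BH3-:4].[CH2:3]=[O:2]>>COC[NH:7][BH2:4].[CH3:3][OH:2]`, and the methyl member is `COC[NH2+:7][BH3-:4].C[CH:3]=[O:2]>>COC[NH:7][BH2:4].C[CH2:3][OH:2]`. The two reactions shown share their class: either one, taken from left to right as drawn, is a transfer of two hydrogens from an amine borane to a carbonyl group.

The single change between the two reactions is the group on C3: the hydrogen member carries a hydrogen there, the methyl member a methyl group. On the left-hand side of each reaction stand two molecules: the amine borane, with B4 bonded to N7, H7 on N7 and H4 on B4, and the carbonyl partner, formaldehyde in the hydrogen member and acetaldehyde in the methyl member, with a double bond between C3 and O2. On the right-hand side stand the aminoborane, now without H7 and H4, and the alcohol, methanol in the hydrogen member and ethanol in the methyl member. The right-hand side has H7-O2 and H4-C3, which the left-hand side lacks; H7-N7 and B4-H4 are gone. C3-O2 is a single bond on the right-hand side. The changed group stands directly on C3, an atom whose bonds change, on both sides of each reaction.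

Lower means further towards the negative; at 1.0 kcal/mol or less apart, two reaction energies are too close to call; neither the kind of energy nor the medium changes: each number is an electronic reaction energy in the gas phase; the same structures, those optimised at B3LYP-D3(BJ)/def2-SVP, are used at both levels; for both members the reaction energy is taken between the separate, relaxed molecules of the two sides, right-hand side less left-hand side. At B3LYP-D3(BJ)/def2-SVP the reaction energy of the hydrogen member is -26.6 kcal/mol and that of the methyl member -21.1 kcal/mol; the hydrogen member's reaction energy is the lower of the two, by 5.5 kcal/mol. For the reaction energy at ωB97M-V/def2-TZVP the calculation returns -27.8 kcal/mol for the hydrogen member and -22.0 kcal/mol for the methyl member: a difference of 5.8 kcal/mol, and the hydrogen member lies lower. The difference, the methyl member's reaction energy less the hydrogen member's, is what a formal exchange would cost or give: the methyl member's reaction forwards together with the hydrogen member's backwards. The step from B3LYP-D3(BJ)/def2-SVP to ωB97M-V/def2-TZVP changes the reaction energy of the hydrogen member by -1.2 kcal/mol and that of the methyl member by -0.9 kcal/mol: the difference goes from +5.5 kcal/mol to +5.8 kcal/mol, a change of 0.3 kcal/mol. For this class the count runs over 271 pairs, which draw on 249 reactions: 0.5 kcal/mol is the median size of a difference's change, 1.7 kcal/mol that of a reaction energy's shift; in eight pairs out of ten the change is 1.3 kcal/mol or less; ranking is possible at B3LYP-D3(BJ)/def2-SVP for 198 pairs: at ωB97M-V/def2-TZVP the ranking comes out the same in 183, opposite in none, too close to call in 15; this pair is part of that count. If the pair is a new one of this class, carry the difference at B3LYP-D3(BJ)/def2-SVP over unchanged; eight times out of ten the difference at ωB97M-V/def2-TZVP lies within 1.3 kcal/mol of that; of the 198 ranked pairs the ranking survives in 183; for a single reaction energy the median shift is 1.7 kcal/mol, two times the difference's 0.5 kcal/mol or more; the 1.3 kcal/mol reflects how the differences scatter, not how accurate either level is. This pair's own difference changes by 0.3 kcal/mol between the two settings, within the rule's 1.3 kcal/mol; at B3LYP-D3(BJ)/def2-SVP as at ωB97M-V/def2-TZVP, the lower reaction energy belongs to the hydrogen member.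

How often such an estimate holds was counted on some computed cases of the class; for further cases it may hold less often.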